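`CO[C:4]1=[C:3](OC(C)C)[CH2:1][S:7](=O)(=O)[CH2:8]1>>CO[C:4]([C:3](OC(C)C)=[CH2:1])=[CH2:8].O=[S:7]=O`

`CO[C:4]1=[C:3](O[Si](C)(C)C)[CH2:1][S:7](=O)(=O)[CH2:8]1>>CO[C:4]([C:3](O[Si](C)(C)C)=[CH2:1])=[CH2:8].O=[S:7]=O`

The pair shown is made of two reactions of a single class: from left to right as drawn, a cheletropic loss of sulfur dioxide from a 3-sulfolene to a diene each time.

The single change between the two structures is the group bound through oxygen to C3: an isopropoxy group in the isopropoxy member, a trimethylsiloxy group in the trimethylsiloxy member. On the left-hand side of each reaction stands one molecule, a five-membered ring of C1, C3, C4, C8 and S7, with a C3-C4 double bond, a methoxy group on C4 and two oxygen atoms on S7. On the right-hand side stand two molecules: sulfur dioxide, which holds S7, and an open-chain diene with the carbon sequence C1, C3, C4, C8. C1-S7 and C8-S7 break, and the ring is gone. C1-C3 rises to a double bond, C4-C8 rises to a double bond, and C3-C4 drops to a single bond. On the left-hand side the changed group stands on C3, a ring carbon next to C1, which holds one of the two bonds to S7. On the right-hand side it stands on C3 as an inner carbon of the diene, beside the methylene end C1. C3 is itself an atom whose bonds change, so the oxygen of the group sits directly on such an atom. Beyond that oxygen lie a secondary carbon with two methyl groups in the isopropoxy member and a silicon atom with three methyl groups in the trimethylsiloxy member.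

Structures are not part of the comparison: reactants and products are those optimised at B3LYP-D3(BJ)/def2-SVP for both levels; which member has the lower, that is the more negative, reaction energy is said only for differences above 1.0 kcal/mol; the four reaction energies are electronic energies, computed for the gas phase; either member's reaction energy is a difference between the separate, relaxed molecules of the two sides: right-hand side less left-hand side.

At B3LYP-D3(BJ)/def2-SVP the isopropoxy member shows a reaction energy of 2.4 kcal/mol, the trimethylsiloxy member one of 3.9 kcal/mol: the isopropoxy member is lower in reaction energy by 1.5 kcal/mol.

The isopropoxy member has a reaction energy of 11.2 kcal/mol at ωB97M-V/def2-TZVP, the trimethylsiloxy member one of 11.8 kcal/mol: too close to call, the difference being 0.6 kcal/mol.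

The trimethylsiloxy member's reaction energy less the isopropoxy member's equals the energy of an exchange on paper, in which the trimethylsiloxy member's reaction runs forwards and the isopropoxy member's backwards.

As the level changes, the isopropoxy member's reaction energy shifts by +8.8 kcal/mol, the trimethylsiloxy member's by +7.9 kcal/mol; the difference between the two changes by 0.9 kcal/mol, from +1.5 kcal/mol to +0.6 kcal/mol.

In this class, where 397 pairs of 293 reactions are counted, 0.7 kcal/mol is the median size of a difference's change, 9.1 kcal/mol that of a reaction energy's shift; in eight pairs out of ten the change is 1.5 kcal/mol or less; a lower member is named at B3LYP-D3(BJ)/def2-SVP in 300 pairs; at ωB97M-V/def2-TZVP that member stays lower in 269, gives way in none, and the call is too close in 31; this pair was itself counted.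

If a further pair from the class is to be judged, take the difference at ωB97M-V/def2-TZVP to be its value at B3LYP-D3(BJ)/def2-SVP: within 1.5 kcal/mol of that value eight times out of ten; the lower member stays the lower in 269 of 300 pairs that can be ranked; one reaction energy alone shifts by 9.1 kcal/mol in the median, at least double the 0.7 kcal/mol of a difference; the accuracy of either level is not what these counts test.

For this pair the rule is off by 0.9 kcal/mol, a miss within the 1.5 kcal/mol that covers eight pairs in ten; the ranking that can be given at B3LYP-D3(BJ)/def2-SVP, with the isopropoxy member lower, is too close to call at ωB97M-V/def2-TZVP.

How often such an estimate holds was counted on some computed cases of the class; for further cases it may hold less often.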